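What is made when this pyrone meets this alkyne, and what does the reaction energy of the step come to?

Start with the groups at the reacting atoms, as the drawing has them: `O=c1o[cH:4][cH:5][cH:1][c:7]1C(F)(F)F.Br[C:3]#[CH:6]>>O=C1O[C@@H:4]2[CH:5]=[CH:1][C@@:7]1(C(F)(F)F)[CH:6]=[C:3]2Br`. The step drawn here, read from left to right, is a Diels-Alder reaction of a 2-pyrone with an alkyne.

On the left, `O=c1o[cH:4][cH:5][cH:1][c:7]1C(F)(F)F` is a six-membered ring holding one oxygen and a carbonyl group, and `[CH:6]#[C:3]Br` is an alkyne with bromine at one end and hydrogen at the other. The pyrone reacts at two carbons. C7 bears the trifluoromethyl group and stands next to the carbonyl carbon, while C4 bears a hydrogen and is bonded to the ring oxygen. In the alkyne, C3 bears the bromine and C6 bears the hydrogen.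

On the right stands `O=C1O[C@@H:4]2[CH:5]=[CH:1][C@@:7]1(C(F)(F)F)[CH:6]=[C:3]2Br`, a single bicyclic molecule. C7-C6 forms and C4-C3 forms, and these are the two new bonds. The drawing shows no bond lost outright. C7-C1 drops to a single bond, C5-C4 drops to a single bond, and C1-C5 rises to a double bond. C6-C3, a triple bond in the alkyne, is drawn as a double bond in the product, with the bromine still on C3. C4 and C7 are now the bridgeheads, and both are stereocentres. Three bridges of two atoms join them: one holds C5 and C1, one holds C6 and C3, and one holds the ring oxygen and the carbonyl carbon.

Both reaction energies are differences between the separate, relaxed molecules of the two sides, product side less reactant side; geometries, harmonic frequencies and energies are all computed at B3LYP-D3(BJ)/def2-SVP in the gas phase; in this class two molecules become one; 298.15 K, every species an ideal gas at 1 atm. This step's reaction energy: -42.7 kcal/mol in electronic energy, -26.5 kcal/mol in free energy; the correction is +16.2 kcal/mol. The entropy term alone comes to +13.9 kcal/mol: the product is one molecule where two moved and turned freely, and that motion is now vibration; zero-point energy and thermal enthalpy make up the other +2.3 kcal/mol of the correction. Whatever the class, over 22,021 computed steps in which two molecules become one, the largest with 28 non-hydrogen atoms, the corrections have their median at +18.1 kcal/mol; +16.1 kcal/mol to +19.7 kcal/mol holds four in five; where no class is known, add 18.1 kcal/mol to the electronic reaction energy and keep a margin of 2.0 kcal/mol. That count is mostly of cycloadditions, though, and a whole class of any kind can lie outside its margin, often at about 15 kcal/mol. Narrowed to this class (389 counted steps) the median correction is +18.1 kcal/mol and four in five fall between +16.6 kcal/mol and +18.9 kcal/mol; this step lies under that range. With the class known, add 18.1 kcal/mol to a further step's electronic reaction energy to get the one in free energy, with a margin of 1.5 kcal/mol, that range's farthest reach from its median; a margin here is on the correction alone, not on the reaction energy's own accuracy. This step by the coarser rule: -24.6 kcal/mol, against -26.5 kcal/mol from the calculation, a gap of 1.9 kcal/mol, inside that rule's margin of 2.0 kcal/mol. Worked with the class's median, -42.7 kcal/mol plus 18.1 kcal/mol comes to -24.6 kcal/mol, 1.9 kcal/mol from the computed -26.5 kcal/mol, outside the class's margin of 1.5 kcal/mol; the two estimates are equally close.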